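A: Here is the step: `c1c(cccc1)CC/[CH:7]=[CH:2]/[C:1](=O)c1sccc1.C(=O)(OC)C[S-:6]>>COC(C[S:6][C@H:7](CCc1ccccc1)/[CH:2]=[C:1](/[O-])c1cccs1)=O`.

A: The forecaster thought first of the thiolate as soft and polarizable.

B: Reactive, then?

A: The forecaster reasoned that the neighbouring ester group would reduce the charge on sulfur and make the anion a bit less reactive than a simple alkyl thiolate.

B: And the other partner?

A: The forecaster judged that the thienyl ring on C1 would help carry the charge of the enolate and keep the carbonyl fairly electrophilic.

B: What does the drawing show at C7?

A: In the reactant C7 is doubly bonded to C2 and bears a two-carbon chain ending in a phenyl ring. In the product C7-S6 is a new bond, C2-C7 drops to a single bond, C1-C2 becomes a double bond and the bond from C1 to oxygen drops to a single bond. The forecaster expected that chain to raise the barrier slightly through hindrance and donation into the alkene, and it judged the chain too flexible and remote to cost much.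

B: What about the gas phase?

A: The forecaster reasoned that an anion in the gas phase would shed nothing on attack, which should keep the intrinsic barrier down. It assumed a well-stabilised ion-dipole pair as the reference, and it reasoned that a real barrier should remain above that pair.

B: And the distance at the saddle point?

A: The forecaster expected a fairly early transition state because the step should be close to thermoneutral or mildly exothermic. It reasoned that sulfur forms long bonds, so C7-S6 should be stretched at the transition state.

B: What name does the step carry?

A: The drawing shows a conjugate addition of a thiolate to an unsaturated carbonyl compound.

B: What stands behind the numbers?

A: The neural network potential OrbMol v2 produced energies and structures. The potential was built to copy ωB97M-V in def2-TZVPD. Energies and geometries both carry a correction from a small network taught on similar steps at the potential's target DFT level. Values are gas-phase electronic energy, measured from the partners' complex.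

B: How large is the barrier?

A: The computation finds a 5.6 kcal/mol barrier. The blind forecast of 6.0 kcal/mol for the barrier was 0.4 kcal/mol too high. One conformer and arrangement of the partners was followed, and a lower one is not ruled out.

B: And the energy between the two sides?

A: The same calculation gives a 1.3 kcal/mol reaction energy, from one end of the path to the other.

B: What does the saddle point look like?

A: GFN2-xTB gave charges and Wiberg bond orders. The optimised structure shows a C7-S6 bond order of 0.34 at the saddle, with a C2-C7 bond order of 1.54 and a C1-C2 bond order of 1.19.

B: Where does the charge go?

A: The thioglycolate thiolate has given up electron density at the saddle point, and the substrate has taken up electron density at the saddle point.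

B: Now the forming bond itself.

A: The computed structures have C7-S6 at 1.94 Å at the path's end, and the saddle point shows C7-S6 of length 2.50 Å at the saddle. The forecast of 2.45 Å for C7-S6 ended up 0.05 Å too short.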